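A: Take the groups as drawn in `C[C@@H](c1ccc(Br)cc1)[CH:2]=[O+:8][BH-:1](C)C>>C[C@@H](c1ccc(Br)cc1)[CH2:2][O:8][B:1](C)C`. On the left, B1 carries two methyl groups and H1, and its fourth bond goes to O8. O8 is doubly bonded to C2, and the drawing puts a formal plus charge on O8 and a formal minus charge on B1.

B: And what stands on C2?

A: C2 has one hydrogen of its own and one carbon neighbour. That neighbour is a stereocentre bearing a hydrogen, a methyl group and a benzene ring. The ring has six carbons and carries bromine para to the stereocentre.

B: Does the stereocentre take part?

A: None of its atoms carries a label, and its four groups are the same on both sides of the arrow. The chain from C2 through the stereocentre to the ring stays unbroken.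

B: What differs on the right?

A: H1 has left B1 and is now bonded to C2, which carries two hydrogens and is singly bonded to O8. B1 is bonded to three atoms, two methyl carbons and O8. Neither formal charge remains.

B: So one hydrogen crosses from boron to carbon within a single molecule?

A: Yes. B1 and C2 are both bonded to O8, so H1 passes between two neighbours of that oxygen. The methyl groups stay on B1, and the bromine stays on the ring. H1-C2 is the one bond drawn new, and B1-H1 is the one drawn lost.

B: How high is the saddle point for that passage?

A: No structure was relaxed in a solvent: each number there rests on single points at the gas-phase geometries and is set against the gas phase; energies are electronic, at B3LYP-D3(BJ)/def2-SVP, the barrier counted from the minimum at the reactant end of the path; 0.5 kcal/mol or less counts as about the same.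

B: The calculation gives this passage of H1 from B1 to C2 a barrier of 10.6 kcal/mol in the gas phase.

A: For acetonitrile, the conductor-like model raises the barrier by 2.0 kcal/mol; SMD raises it by 2.6 kcal/mol.

B: For toluene, the conductor-like model raises the barrier by 1.1 kcal/mol; SMD raises it by 1.0 kcal/mol.

A: Acetonitrile leaves the barrier 0.9 kcal/mol above where toluene leaves it, both in the conductor-like model.

B: By charge is meant the IAO charge.

A: The named atoms are B1, C2, H1 and O8 as drawn: H1-C2 forms, B1-H1 breaks, C2-O8 drops to a single bond, and B1-O8 is drawn single on both sides. The named atoms bear 0.23 e more charge, whatever its sign, at the transition state than at the reactant end of the path.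

B: Of every 100 steps computed alike whose named atoms bear over 0.10 e more charge, signs aside, at the transition state, acetonitrile in the conductor-like model lowers the barrier in 62, leaves it about the same in 21 and raises it in 17: this step is one of the 17 with the higher barrier; in SMD acetonitrile raises this step's barrier.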